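The structures come first: `C/[N:8]=[N+:4](\C)[N-:2]C(=O)C(F)(F)F.CO[C:9](C)=[CH2:5]>>CO[C@@:9]1(C)[N:2](C(=O)C(F)(F)F)[N:4](C)[N:8](C)[CH2:5]1`. On the left, N2 carries a negative formal charge and a trifluoroacetyl group. N4, the middle nitrogen, carries a positive formal charge and a methyl group, and N8 at the other end carries a methyl group of its own. In the alkene, C9 bears a methoxy group and a methyl group, while its neighbour C5 is a bare methylene end.

The step drawn here, read from left to right, is a 1,3-dipolar cycloaddition of an azimine to an alkene.

Which bonds does the drawing change? Two new bonds appear: N8-C5 forms and N2-C9 forms. In the product N2, N4, N8, C5 and C9 make up a five-membered ring. N8-N4 drops to a single bond, and C5-C9 drops to a single bond.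

Where do the structures behind the energies come from? The saddle point and the minima on both sides were optimised at B3LYP-D3(BJ)/def2-SVP, and each further level named here is a single point on those structures. At the saddle point the reacting atoms form a ring of five atoms, with an exo shape. Endo and exo go by the alkene's methyl group here, and not by its ether group.

How high is the barrier to that saddle point, and how much energy lies between the two sides of the reaction? Energies are given in electronic energy at B3LYP-D3(BJ)/def2-SVP in the gas phase, unless something else is named, and a barrier is counted from the separated molecules. The climb comes out as a 4.1 kcal/mol barrier in electronic energy above the separated molecules at B3LYP-D3(BJ)/def2-SVP in the gas phase. For the whole step the calculation finds a reaction energy in electronic energy between the separate, relaxed molecules of the two sides at B3LYP-D3(BJ)/def2-SVP in the gas phase that comes to -43.1 kcal/mol.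

How far do these numbers differ when the basis set alone is exchanged? The single point at B3LYP-D3(BJ)/6-31G(d) has a 3.6 kcal/mol barrier in electronic energy above the separated molecules at B3LYP-D3(BJ)/6-31G(d)//B3LYP-D3(BJ)/def2-SVP in the gas phase. Its counterpart for the whole step is a reaction energy in electronic energy between the separate, relaxed molecules of the two sides at B3LYP-D3(BJ)/6-31G(d)//B3LYP-D3(BJ)/def2-SVP in the gas phase that comes to -42.0 kcal/mol. As for the shift, going from B3LYP-D3(BJ)/def2-SVP to B3LYP-D3(BJ)/6-31G(d)//B3LYP-D3(BJ)/def2-SVP, in electronic energy in the gas phase, moves the barrier, counted from the separated molecules, by 0.5 kcal/mol, which counts as about the same.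

The next level on the list of questions is B3LYP/6-31G(d), with that same basis set. What does it say of the saddle point? There the step meets a 14.6 kcal/mol barrier in electronic energy above the separated molecules at B3LYP/6-31G(d)//B3LYP-D3(BJ)/def2-SVP in the gas phase. The two sides of the reaction stand at a reaction energy in electronic energy between the separate, relaxed molecules of the two sides at B3LYP/6-31G(d)//B3LYP-D3(BJ)/def2-SVP in the gas phase that comes to -31.1 kcal/mol. Going from B3LYP-D3(BJ)/def2-SVP to B3LYP/6-31G(d)//B3LYP-D3(BJ)/def2-SVP, in electronic energy in the gas phase, raises the barrier, counted from the separated molecules, by 10.6 kcal/mol.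

What happens with another functional and another basis set at once? The single point at PBE0-D3(BJ)/def2-TZVP places the saddle point at a 10.8 kcal/mol barrier in electronic energy above the separated molecules at PBE0-D3(BJ)/def2-TZVP//B3LYP-D3(BJ)/def2-SVP in the gas phase. For the whole step it has a reaction energy in electronic energy between the separate, relaxed molecules of the two sides at PBE0-D3(BJ)/def2-TZVP//B3LYP-D3(BJ)/def2-SVP in the gas phase that comes to -39.1 kcal/mol. Going from B3LYP-D3(BJ)/def2-SVP to PBE0-D3(BJ)/def2-TZVP//B3LYP-D3(BJ)/def2-SVP, in electronic energy in the gas phase, raises the barrier, counted from the separated molecules, by 6.7 kcal/mol.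

One level remains, and it shares its basis set with the level of the geometries. What are its numbers for this saddle point? The step here has a 7.3 kcal/mol barrier in electronic energy above the separated molecules at ωB97X-D/def2-SVP//B3LYP-D3(BJ)/def2-SVP in the gas phase. For the two sides the same geometries yield a reaction energy in electronic energy between the separate, relaxed molecules of the two sides at ωB97X-D/def2-SVP//B3LYP-D3(BJ)/def2-SVP in the gas phase that comes to -51.3 kcal/mol. Going from B3LYP-D3(BJ)/def2-SVP to ωB97X-D/def2-SVP//B3LYP-D3(BJ)/def2-SVP, in electronic energy in the gas phase, raises the barrier, counted from the separated molecules, by 3.2 kcal/mol.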